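I look first at the two ends of the chain in `CO/[CH:1]=[CH:7]/[CH:11]=[CH:4]\[CH:2]=[CH:3]/[CH:5]=[CH2:8]>>CO[C@@H:1]1[CH2:8]\[CH:5]=[CH:3]/[CH:2]=[CH:4]\[CH:11]=[CH:7]/1`. C1 carries the methoxy group and one hydrogen, and C7 is its partner in a double bond. At the other end, C8 is a bare methylene end, double-bonded to C5. One bond forms, C8-C1. C7-C1, C4-C11, C3-C2 and C8-C5 each drop to a single bond, while C11-C7, C2-C4 and C5-C3 each rise to a double bond. The drawn product has an eight-membered carbon ring, and the methoxy group stays on a ring carbon.

The step drawn here, read from left to right, is an 8 pi electrocyclic ring closure of an octatetraene. The barrier is counted from the lowest conformer of the tetraene; the reactant end of the computed path is a coiled form of the chain that lies above that conformer, so a height counted from that end is smaller and is not the barrier of the reaction.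

For a chemist reading this, three questions are open. How high is the barrier to this closure? What becomes of that height as the kind of energy changes? And from which point is it counted?

What follows is electronic energy at ωB97M-V/def2-TZVP on geometries from B3LYP-D3(BJ)/def2-SVP in the gas phase, with each barrier counted from the reactant at its lowest located minimum, wherever nothing else is named. On that footing the closure has a barrier of 18.4 kcal/mol at ωB97M-V/def2-TZVP//B3LYP-D3(BJ)/def2-SVP in the gas phase, in electronic energy, above the reactant at its lowest located minimum.

Zero-point energy is the vibrational energy that a molecule keeps even at absolute zero. With that term included, the closure has a barrier of 18.9 kcal/mol at ωB97M-V/def2-TZVP//B3LYP-D3(BJ)/def2-SVP in the gas phase, in electronic energy with zero-point energy, above the reactant at its lowest located minimum. Enthalpy comes next, with a barrier of 17.9 kcal/mol at ωB97M-V/def2-TZVP//B3LYP-D3(BJ)/def2-SVP in the gas phase, in enthalpy, above the reactant at its lowest located minimum. For free energy the calculation has a barrier of 20.9 kcal/mol at ωB97M-V/def2-TZVP//B3LYP-D3(BJ)/def2-SVP in the gas phase, in free energy (harmonic, 1 atm), above the reactant at its lowest located minimum. A separate treatment of the low modes yields a barrier of 20.3 kcal/mol at ωB97M-V/def2-TZVP//B3LYP-D3(BJ)/def2-SVP in the gas phase, in free energy (low modes after Grimme, 1 atm), above the reactant at its lowest located minimum. With the other standard state, the harmonic treatment carries a barrier of 20.9 kcal/mol at ωB97M-V/def2-TZVP//B3LYP-D3(BJ)/def2-SVP in the gas phase, in free energy (harmonic, 1 M), above the reactant at its lowest located minimum. The low-mode treatment there carries a barrier of 20.3 kcal/mol at ωB97M-V/def2-TZVP//B3LYP-D3(BJ)/def2-SVP in the gas phase, in free energy (low modes after Grimme, 1 M), above the reactant at its lowest located minimum.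

Now the starting point of the count. Every height so far starts from the lowest conformer of the tetraene. The reactant end of the path is a starting point of its own, and counting from there gives a barrier of 8.2 kcal/mol at ωB97M-V/def2-TZVP//B3LYP-D3(BJ)/def2-SVP in the gas phase, in electronic energy, above the minimum at the reactant end of the path.

Where does the step lead? The closure has a reaction energy of -19.1 kcal/mol at ωB97M-V/def2-TZVP//B3LYP-D3(BJ)/def2-SVP in the gas phase, in electronic energy, between the minima at the two ends of the path. The step shows a reaction energy of -14.5 kcal/mol at B3LYP-D3(BJ)/def2-SVP in the gas phase, in electronic energy, between the minima at the two ends of the path.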